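Two bonds have to be made here, and you can read them straight off this scheme: `O=[C:4]=[C:8](Cl)Cl.COC(=O)[C:3]#[C:1]C(C)(C)C>>COC(=O)[C:3]1=[C:1](C(C)(C)C)[C:4](=O)[C:8]1(Cl)Cl`. C8-C3 forms and C4-C1 forms. Nothing has to break outright, but look at what stays behind: C8-C4 drops to a single bond, and C1-C3 is drawn triple on the left and double on the right. The product holds a four-membered ring. As drawn, from left to right, this step is a [2+2] cycloaddition of a ketene with an alkyne to a cyclobutenone. Partner A is `O=[C:4]=[C:8](Cl)Cl`, which bears C4 and C8, and partner B is `COC(=O)[C:3]#[C:1]C(C)(C)C`, which bears C1 and C3.

Now, what sits on the reacting atoms? C4 carries the oxygen, and C8 carries two chlorine atoms. On the other molecule, C1 bears the tert-butyl group and C3 bears the ester group. So you have four carbons with four quite different sets of neighbours, and that leaves you some questions. Do the two new bonds grow at one pace, or does one run ahead? Which partner gives electrons? And how high is the climb?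

Take the saddle point. The bond orders are of Wiberg's kind, in the IAO basis and the charges are IAO charges, at B3LYP-D3(BJ)/def2-SVP. What are the two distances there? The optimised structure has 2.81 Å for C8-C3 and 1.77 Å for C4-C1 at the transition state. Which of the two new bonds has come further? C4-C1 is further along than C8-C3 at the transition state. In numbers, C4-C1 stands at 51% of its change in bond order at the transition state, while C8-C3 stands at 11% of its change in bond order. And where on the path does this point lie? The transition state is early, and the two forming bonds have made 31% of their change in bond order on average at the transition state.

Who gives the electrons? Start with the orbitals: the gap from the HOMO of partner B to the LUMO of partner A at B3LYP-D3(BJ)/def2-SVP, 4.7 eV, is smaller than the gap from the HOMO of partner A to the LUMO of partner B at B3LYP-D3(BJ)/def2-SVP, 5.5 eV. Then turn to the charges, where partner B has given up 0.28 e of charge at the transition state. Look at the carbon under attack as well: C4 goes from a charge of 0.42 e on C4 at the reactant end of the path to a charge of 0.31 e on C4 at the transition state.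

So how high is the climb? The level is ωB97M-V/def2-TZVP//B3LYP-D3(BJ)/def2-SVP in the gas phase, the energies are given in electronic energy with zero-point energy and a barrier is counted from the complex of the two partners, unless something else is named. The calculation gives a barrier of 22.0 kcal/mol at ωB97M-V/def2-TZVP//B3LYP-D3(BJ)/def2-SVP in the gas phase, in electronic energy with zero-point energy, above the complex of the two partners. And where does the step end? The path closes in the ring product, with a -49.2 kcal/mol reaction energy at ωB97M-V/def2-TZVP//B3LYP-D3(BJ)/def2-SVP in the gas phase, in electronic energy with zero-point energy, between the minima at the two ends of the path.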